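Start with what stands on the reacting atoms, as drawn in `C[C:4](=[O:10])[CH:7]=[C:1]=[O:2].C[C:5](CC(F)F)=[O:3]>>C[C:4]1=[CH:7][C:1](=[O:2])[O:3][C@@:5](C)(CC(F)F)[O:10]1`. As drawn, from left to right, this step is a [4+2] cycloaddition of an alpha-oxoketene with a carbonyl compound to a 1,3-dioxin-4-one.

Which atoms carry what? In the left-hand molecule, `C[C:4](=[O:10])[CH:7]=[C:1]=[O:2]`, C4 bears a methyl group and a double bond to O10. Its other neighbour is C7, which bears one hydrogen and a double bond to C1, and C1 has a double bond to O2. That gives you a chain of four atoms, O10, C4, C7 and C1, with the ketene unit at one end and the ketone oxygen at the other. In the second molecule, `C[C:5](=[O:3])CC(F)F`, the carbonyl carbon C5 bears a methyl group and a methylene group, and that methylene carries a difluoromethyl group. O3 is its carbonyl oxygen, and C5 and O3 are the two-atom partner.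

Which bonds change? Two bonds form, each joining one molecule to the other: O10-C5 is a new bond, and C1-O3 is a new bond. No bond breaks as drawn. Inside the old molecules, O10-C4 drops to a single bond, C5-O3 drops to a single bond, C7-C1 drops to a single bond, and C4-C7 rises to a double bond.

What is new in the product, `C[C:4]1=[CH:7][C:1](=[O:2])[O:3][C@@:5](C)(CC(F)F)[O:10]1`? You now have a six-membered ring of C4, C7, C1, O3, C5 and O10. C5 bears two ring oxygens beside its methyl group and its difluoroethyl chain, and it is a stereocentre, drawn as one configuration. C1 is now a ring ester carbon, with O2 as its carbonyl oxygen.

Gas phase, electronic energies, barriers from the complex of the two partners; the geometries come from B3LYP-D3(BJ)/def2-SVP. The two molecules first bind to a complex that lies 10.4 kcal/mol below them at B3LYP-D3(BJ)/def2-SVP; the saddle point lies above that complex and 4.3 kcal/mol below the separated molecules: hence the barriers here count from the complex. The depth of the complex is no sharp number here: in a double-zeta basis close partners borrow each other's basis functions, and that lowers both the complex and the transition state by a few kcal/mol against the separated molecules. At B3LYP-D3(BJ)/def2-SVP this step's barrier is 6.1 kcal/mol, at B3LYP-D3(BJ)/def2-TZVP 8.4 kcal/mol: a move by +2.3 kcal/mol. The 248 steps of its class computed alike show +1.7 kcal/mol in the median for that change, eight of ten between +0.8 kcal/mol and +2.4 kcal/mol: this step lies inside that span. A next step of this class computed alike: its barrier at B3LYP-D3(BJ)/def2-SVP plus the class's median, give or take 0.9 kcal/mol, is what to expect at B3LYP-D3(BJ)/def2-TZVP: it held in eight of ten or more of these steps. For this step too the sum came within the allowance: 7.8 kcal/mol, 0.6 kcal/mol from its barrier at B3LYP-D3(BJ)/def2-TZVP; without the median added the miss is 2.3 kcal/mol; this step is itself among the 248 steps counted.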